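Where, between the two starting molecules and the finished ring, does the transition state of this step lie? Here is the reaction as drawn, with its labels: `CCC[C:9]#[N+:6][S-:7].C1COC([C:8]#[N:5])O1>>CCC[c:9]1[n:6][s:7][c:8](C2OCCO2)[n:5]1`. As drawn, from left to right, this step is a 1,3-dipolar cycloaddition of a nitrile sulfide to a cyano group. Partner A is `CCC[C:9]#[N+:6][S-:7]`, which bears N6, S7 and C9, and partner B is `[N:5]#[C:8]C1OCCO1`, which bears N5 and C8.

Begin with what you can read off the drawing. In partner A, a propyl chain sits on C9, and C9 is triple-bonded to N6. N6 carries the positive formal charge, and S7, at the end of the chain of atoms, carries the negative one. Partner B has a five-membered ring with two oxygens in it. Its cyano group, C8 triple-bonded to N5, stands on the ring carbon between those two oxygens.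

What has to happen? Two bonds have to form, C9-N5 and S7-C8, and nothing is drawn as breaking. The product has a new five-membered ring. Before you measure anything, a word on terms: by bond order is meant the Wiberg bond order in the IAO basis, by charge the IAO charge, at B3LYP-D3(BJ)/def2-SVP.

Now the open questions. Does anything sit between the two ends of the path? The path has a single stage. How long are the two new contacts at the saddle point? The optimised structure has C9-N5 at 2.18 Å and S7-C8 at 2.51 Å at the transition state. Compare that with C9-N5 at 1.38 Å at the product end of the path and S7-C8 at 1.74 Å.

How far has each new bond come? The bond order of C9-N5 at the transition state, 0.24, and that of S7-C8, 0.28, are about the same. And the two multiple bonds that take part? At the saddle point you find a C9-N6 bond order of 2.27 at the transition state and an N5-C8 bond order of 2.60. Put the new bonds on one scale and you have the answer to our opening question: the two forming bonds have made 22% of their change in bond order on average. This is an early transition state.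

Which partner gives electrons on the way there? Partner A has given up 0.14 e of charge at the transition state, and partner B has taken up 0.14 e of charge at the transition state. Look at the sulfur, which you met with a negative formal charge: the path has S7 with a charge of -0.17 e at the reactant end of the path and S7 with a charge of -0.01 e at the transition state.

Now for energies. Energies are given in free energy (harmonic, 1 M) at ωB97M-V/def2-TZVP//B3LYP-D3(BJ)/def2-SVP in the gas phase and a barrier is counted from the separated molecules, unless something else is named. What does it cost to bend each partner into shape? The electronic distortion energy of partner B at B3LYP-D3(BJ)/def2-SVP in the gas phase, 6.8 kcal/mol, is smaller than that of partner A, 15.0 kcal/mol. Against those costs stands an electronic interaction energy of -21.3 kcal/mol between the two distorted partners at the transition state at B3LYP-D3(BJ)/def2-SVP in the gas phase.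

How high, then, is the climb? The calculation gives a barrier of 15.9 kcal/mol above the separated molecules, in free energy (harmonic, 1 M) at ωB97M-V/def2-TZVP//B3LYP-D3(BJ)/def2-SVP in the gas phase. And where does the step end? You arrive at a -43.6 kcal/mol reaction energy between the separate, relaxed molecules of the two sides, in free energy (harmonic, 1 M) at ωB97M-V/def2-TZVP//B3LYP-D3(BJ)/def2-SVP in the gas phase.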